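The forecaster thought at once of the six-membered ring and the azo unit inside it. I put the drawing in front of me: `COC(=O)[C:6]1=[C:3](c2ccc(C#N)cc2)[CH2:4][N:2]=[N:7][CH2:8]1>>COC(=O)[C:6]([C:3](c1ccc(C#N)cc1)=[CH2:4])=[CH2:8].[N:2]#[N:7]`.

As drawn, from left to right, this step is a retro-Diels-Alder loss of dinitrogen from a 3,6-dihydropyridazine to a diene.

I read the structures and commit to what they show. C3 carries the cyanophenyl group. C6 carries the ester group. C3 and C6 share the ring double bond as drawn. C4 and C8 are the two saturated carbons, and each is bonded to one nitrogen of the azo unit. C4-N2 and C8-N7 break. C4-C3 and C6-C8 rise to double bonds. C3-C6 drops to a single bond, and N7-N2 rises to a triple bond.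

Now the forecaster's reasoning, step by step. The forecaster reasoned that the cyanophenyl and ester groups would each conjugate with a forming double bond. It expected each breaking bond to have a partner that would stabilize it. The forecaster expected C4-N2 to end up slightly longer than C8-N7 because the aryl ring should be the better conjugating partner. It thought that the loss of dinitrogen would be strongly favourable. The forecaster argued that this should pull the energy toward the reactant side. It judged that the breaking bonds would still have to stretch a long way. The forecaster pictured a central transition state. It concluded that this ring opening would not be effortless.

Now I go to the calculation and take the bond on the aryl side. The optimised structures have a C4-N2 distance of 1.51 Å at the reactant end of the path, then a C4-N2 distance of 1.96 Å at the transition state. The forecast of 2.15 Å for C4-N2 was 0.19 Å too long.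

Next I take the bond on the ester side. Here I find a C8-N7 distance of 1.50 Å at the reactant end of the path, then a C8-N7 distance of 1.73 Å at the transition state. The forecast of 2.08 Å for C8-N7 was 0.35 Å too long.

Lengths alone leave me short of a measure, so I move to electrons. Charges are IAO charges and bond orders are Wiberg bond orders in the IAO basis, at B3LYP-D3(BJ)/def2-SVP. The carbon chain shows a C4-C3 bond order of 1.32 at the transition state and a C6-C8 bond order of 1.22, beside a C3-C6 bond order of 1.44. The nitrogen pair has an N7-N2 bond order of 2.38.

I check the nitrogen charges. One atom carries -0.08 e on N7 at the reactant end of the path, then -0.03 e on N7 at the transition state. The other carries -0.09 e on N2 at the reactant end of the path, then -0.05 e on N2 at the transition state.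

Back to the two breaking bonds. They come out with a C4-N2 bond order of 0.51 and a C8-N7 bond order of 0.65. The path runs in one stage. C4-N2 stands at 46% of its change in bond order at the transition state, and C8-N7 stands at 32% of its change in bond order. On average the two breaking bonds stand at 39% of their change in bond order. The blind forecast that the transition state would be central does not hold: the saddle point is early.

One question remains: how high is the climb? Energies come in here. The level is ωB97M-V/def2-TZVP//B3LYP-D3(BJ)/def2-SVP in the gas phase and the energies are given in free energy (harmonic, 1 M), unless something else is named; a barrier is counted from the reactant at its lowest located minimum. The balance of the whole step is a reaction energy in free energy (harmonic, 1 M) between the separate, relaxed molecules of the two sides at ωB97M-V/def2-TZVP//B3LYP-D3(BJ)/def2-SVP in the gas phase that comes to -48.9 kcal/mol.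

For the climb itself, the computed value is a barrier in free energy (harmonic, 1 M) above the reactant at its lowest located minimum at ωB97M-V/def2-TZVP//B3LYP-D3(BJ)/def2-SVP in the gas phase that comes to 10.7 kcal/mol. The blind forecast of 31.0 kcal/mol for the barrier in free energy (harmonic, 1 M) above the reactant at its lowest located minimum at ωB97M-V/def2-TZVP//B3LYP-D3(BJ)/def2-SVP in the gas phase was 20.3 kcal/mol too high.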